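The bonds that form and break here all lie at a cobalt centre, whose alkene carries on its inner carbon a methylene group leading to the nitrogen of a rhodanine ring: `[CoH:4]<-1(<-[C-]#[O+])(<-[C-]#[O+])(<-[CH:2](=[CH2:3]1)CN1C(/C(SC1=S)=C/c1cc(cc(Cl)c1)Cl)=O)<-[C-:5]#[O+]>>[Co:4](<-[C-]#[O+])([CH2:3][CH2:2]CN1C(=S)S/C(=C\c2cc(Cl)cc(Cl)c2)C1=O)(<-[C-]#[O+])<-[C-:5]#[O+]`

C2-H4 forms, and Co4-H4 and Co4-C2 pass into an agostic contact. What happens here is a hydride shift from cobalt to the inner carbon of a bound alkene. In the starting complex Co4 carries three carbon monoxide ligands. The rhodanine ring holds a thione sulfur and a carbonyl group, and its exocyclic double bond ends in a dichlorophenyl ring. At the start the alkene is already lined up with the bond from Co4 to H4. On Co4, C5 starts opposite H4, and at the end it stands beside H4. The neural network potential OrbMol v2 supplied both geometries and energies; OrbMol v2 imitates ωB97M-V/def2-TZVPD, and a small network taught at that level on similar steps corrected geometries and energies alike. The complex was taken as a singlet at all three points.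

The forecaster was given the drawing, the kind of step, the method and a note on the starting form, and no number. The forecaster judged that the carbon monoxide ligands left the metal electron-poor and its bond to H4 weak, and mistakenly that they made that bond hydridic, when such ligands in fact make the hydrogen more acidic. It reasoned that the modestly held alkene needed little reorganisation, and it expected H4 to slide onto C2 through a tight four-centre arrangement as C3 tightened its hold on Co4, at a very low barrier. It expected the ring-bearing group on C2 to raise that barrier only marginally, through some crowding and a mild inductive pull from the nitrogen, and it took C5 as a strong pull on the metal that helped loosen the hydrogen. It treated the remote ring and the arylidene group as spectators that added some dispersion contact. It reasoned that the unsaturated alkyl could gain a hydrogen of the chain as an agostic contact, or perhaps the thione sulfur, leaving the step moderately downhill. The forecaster pictured an early to middling, hydride-like saddle point, with Co4-H4 stretched only slightly and H4 still far from C2.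

Barriers count from the starting form, in gas-phase electronic energy. The step passes over an activation barrier of 1.4 kcal/mol. One initial conformer stands behind the barrier. The guess of 3.5 kcal/mol for the barrier lay 2.1 kcal/mol too high. The second minimum sits 6.9 kcal/mol below the first, and the guess for the end minus the start, -8.0 kcal/mol, ended up 1.1 kcal/mol too low.

The geometry of the saddle point can now be set beside the forecast. C2-H4 is 1.63 Å in the transition structure and 1.17 Å at the end, and the forecast of 1.70 Å for C2-H4 in the transition structure lay 0.07 Å too long. At the transition state Co4-H4 is 1.49 Å; it is 1.48 Å at the start and 1.74 Å at the end. For Co4-H4 at the saddle point the forecast was 1.53 Å, 0.04 Å too long. Co4-C2 goes from 2.20 Å through 2.13 Å in the transition structure to 2.22 Å, while at the start C2-C3 is 1.36 Å, at the saddle point 1.40 Å, at the end 1.50 Å. At the saddle point Co4-C3 is 2.08 Å, at the end 1.97 Å, and Co4-C5 is 1.80 Å at the start, 1.78 Å at the saddle point and 1.78 Å at the end. Co4, H4, C2 and C3 make up the moving core of the step, and two angles complete its picture: the angle C3-Co4-H4 measures 89° at the saddle point, and at the saddle point the angle Co4-H4-C2 comes to 86°. Though it is not drawn, at the end H4 and C2 are still held by Co4, an agostic contact.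

In one direction, forward or back, the barrier is near the method's error, and zero-point energy is missing from the electronic energies, and a hydrogen moves in this step. Forms with the ligands rearranged were not computed, and no other reactive group of the molecule was examined. The drawing fixed which carbon ends on cobalt, and the calculation did not choose it.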